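`FC(F)[CH2:7][OH:3].Fc1c(F)c(F)c([C:2](C(F)F)=[O:8])c(F)c1F`

What happens to this reaction when the ring on C2 of the ketone is changed?

The single change is that ring: the pentafluorophenyl member starts from `O=C(c1c(F)c(F)c(F)c(F)c1F)C(F)F` and the 4-bromophenyl member from `O=C(c1ccc(Br)cc1)C(F)F`. Both members share the other partner, the alcohol `OCC(F)F`. Drawn for the pentafluorophenyl member, the step is `FC(F)[CH2:7][OH:3].Fc1c(F)c(F)c([C:2](C(F)F)=[O:8])c(F)c1F>>FC(F)[CH:7]=[O:3].Fc1c(F)c(F)c([C@H:2](C(F)F)[OH:8])c(F)c1F`.

Read the labels with care. H7 passes from C7 to C2, and H3 passes from O3 to O8. Two bonds form, H7-C2 and H3-O8, and two bonds break, H7-C7 and O3-H3. Meanwhile C7-O3 rises to a double bond and C2-O8 drops to a single bond. The changed ring sits directly on C2, an atom that gains a bond, and the ring's own bonds stay as drawn on both sides.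

That leaves three questions. How high is each barrier? How far has each bond come at each transition state? Where does each step end?

Let us settle the convention for energies: unless something else is named, barriers are counted from the separated molecules and given in electronic energy, in the gas phase, at ωB97M-V/def2-TZVP//B3LYP-D3(BJ)/def2-SVP. For the barrier itself, in the calculation, going from the pentafluorophenyl member to the 4-bromophenyl member raises the barrier in electronic energy above the separated molecules at ωB97M-V/def2-TZVP//B3LYP-D3(BJ)/def2-SVP in the gas phase by 2.6 kcal/mol, from 31.1 kcal/mol to 33.7 kcal/mol.

Now look at the two transition states, and keep in mind that bond orders are Wiberg bond orders in the IAO basis and charges are IAO charges, at B3LYP-D3(BJ)/def2-SVP. Take H7-C2 on the changed carbon, then its partner H7-C7, then the pair around H3. At the transition state of the pentafluorophenyl member, H7-C2, H3-O8, H7-C7 and O3-H3 are about equally far along. Turning to the 4-bromophenyl member, begin with the pair around H7: H7-C7 and H7-C2 are about equally far along at the transition state of the 4-bromophenyl member. The pair around H3 comes next, and at the transition state of the 4-bromophenyl member, H3-O8 and O3-H3 are about equally far along. Along the path, the transition state is central in both members. Set side by side, the two members are about the same in the share of its change in bond order that H7-C2 has made, the share of its change in bond order that H3-O8 has made, the share of its change in bond order that H7-C7 has made, the share of its change in bond order that O3-H3 has made, the charge on H7, the charge on C7, the charge on O3, the charge on H3, the charge on C2 and the charge on O8, all at the transition state.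

Where does each step end? For the two sides of the reaction, the reaction energy in electronic energy between the separate, relaxed molecules of the two sides at ωB97M-V/def2-TZVP//B3LYP-D3(BJ)/def2-SVP in the gas phase for the 4-bromophenyl member, 6.4 kcal/mol, is higher than that for the pentafluorophenyl member, -0.1 kcal/mol.

For a second reading of the barriers, the barrier in electronic energy above the separated molecules at B3LYP-D3(BJ)/def2-SVP in the gas phase for the pentafluorophenyl member, 20.4 kcal/mol, is lower than that for the 4-bromophenyl member, 23.2 kcal/mol.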